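In the alkene `C/[CH:8]=[CH:10]/c1cccc(Cl)c1`, C8 carries a methyl group and C10 carries a benzene ring with a chlorine in the meta position. In the peracid `C[C:4](=[O:6])[O:7][OH:3]`, O3 bears H3 and is bonded to O7, and O7 sits on C4, which also carries the carbonyl oxygen O6. The whole step as drawn is `C/[CH:8]=[CH:10]/c1cccc(Cl)c1.C[C:4](=[O:6])[O:7][OH:3]>>C[C@H:8]1[C@H:10](c2cccc(Cl)c2)[O:3]1.C[C:4]([OH:6])=[O:7]`. As drawn, from left to right, this step is an epoxidation of an alkene by a peracid (the Prilezhaev reaction).

Which bonds must change? The bonds C8-O3, C10-O3 and H3-O6 form, while O3-H3 and O3-O7 break. The bond C8-C10 drops to a single bond, C4-O6 drops to a single bond, and O7-C4 rises to a double bond. Left behind are the three-membered ring of `C[C@@H]1O[C@H]1c1cccc(Cl)c1` and the acid `CC(=O)O`.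

What might the structures promise? The forecaster reasoned that the methyl group and the aryl ring make the alkene electron-rich, so that delivery of the oxygen should be easier than for ethylene. It reasoned that the meta chlorine pulls some electron density from the ring. The barrier should then be slightly higher than for the parent without chlorine. The forecaster reasoned that exchanging a carbon-carbon pi bond, a weak oxygen-oxygen bond and an oxygen-hydrogen bond for two strong carbon-oxygen bonds and a new oxygen-hydrogen bond should release much energy. It thought the three-membered ring would take some of that gain back. The step should still run strongly downhill.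

How high is the barrier? A height needs a convention: unless something else is named, barriers are counted from the separated molecules and given in electronic energy, in the gas phase, at ωB97M-V/def2-TZVP//B3LYP-D3(BJ)/def2-SVP. The calculation gives a 23.2 kcal/mol barrier at ωB97M-V/def2-TZVP//B3LYP-D3(BJ)/def2-SVP in the gas phase, in electronic energy, above the separated molecules. The blind forecast of 15.0 kcal/mol for the barrier in electronic energy above the separated molecules at ωB97M-V/def2-TZVP//B3LYP-D3(BJ)/def2-SVP in the gas phase proved 8.2 kcal/mol too low.

What happens as the kind of energy changes? First comes a 23.0 kcal/mol barrier at ωB97M-V/def2-TZVP//B3LYP-D3(BJ)/def2-SVP in the gas phase, in electronic energy with zero-point energy, above the separated molecules. The next kind brings a 23.1 kcal/mol barrier at ωB97M-V/def2-TZVP//B3LYP-D3(BJ)/def2-SVP in the gas phase, in enthalpy, above the separated molecules. Free energy enters with a 34.1 kcal/mol barrier at ωB97M-V/def2-TZVP//B3LYP-D3(BJ)/def2-SVP in the gas phase, in free energy (harmonic, 1 atm), above the separated molecules. A separate treatment of the low modes brings a 35.8 kcal/mol barrier at ωB97M-V/def2-TZVP//B3LYP-D3(BJ)/def2-SVP in the gas phase, in free energy (low modes after Grimme, 1 atm), above the separated molecules.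

The standard state of a free energy says at which pressure or concentration each species is counted: a fixed pressure for a gas, a fixed concentration for a dissolved species. On the molar standard state, the harmonic treatment brings a 32.2 kcal/mol barrier at ωB97M-V/def2-TZVP//B3LYP-D3(BJ)/def2-SVP in the gas phase, in free energy (harmonic, 1 M), above the separated molecules. The low-mode treatment then brings a 33.9 kcal/mol barrier at ωB97M-V/def2-TZVP//B3LYP-D3(BJ)/def2-SVP in the gas phase, in free energy (low modes after Grimme, 1 M), above the separated molecules.

Now the level of theory. Level after level on the same structures (the saddle point and the minima on both sides, from B3LYP-D3(BJ)/def2-SVP), the barrier in electronic energy above the separated molecules in the gas phase reads 11.0 kcal/mol at B3LYP-D3(BJ)/def2-SVP, 14.0 kcal/mol at B3LYP/6-31G(d), 9.5 kcal/mol at B3LYP-D3(BJ)/6-31G(d), 26.8 kcal/mol at M06-2X/def2-TZVP and 23.2 kcal/mol at ωB97M-V/def2-TZVP. Taking the shifts in turn, set against B3LYP-D3(BJ)/def2-SVP, B3LYP/6-31G(d)//B3LYP-D3(BJ)/def2-SVP raises the barrier, counted from the separated molecules, by 3.0 kcal/mol; both barriers are in electronic energy in the gas phase. Next, set against B3LYP-D3(BJ)/def2-SVP, B3LYP-D3(BJ)/6-31G(d)//B3LYP-D3(BJ)/def2-SVP lowers the barrier, counted from the separated molecules, by 1.5 kcal/mol; both barriers are in electronic energy in the gas phase. Finally, set against B3LYP-D3(BJ)/def2-SVP, M06-2X/def2-TZVP//B3LYP-D3(BJ)/def2-SVP raises the barrier, counted from the separated molecules, by 15.8 kcal/mol; both barriers are in electronic energy in the gas phase.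

Where does the step lead? The path has a reaction energy of -54.7 kcal/mol at ωB97M-V/def2-TZVP//B3LYP-D3(BJ)/def2-SVP in the gas phase, in electronic energy, between the minima at the two ends of the path. The same path shows a reaction energy of -53.9 kcal/mol at B3LYP-D3(BJ)/def2-SVP in the gas phase, in electronic energy, between the minima at the two ends of the path. The step also has a reaction energy of -50.9 kcal/mol at ωB97M-V/def2-TZVP//B3LYP-D3(BJ)/def2-SVP in the gas phase, in electronic energy, between the separate, relaxed molecules of the two sides. The blind forecast of -50.0 kcal/mol for the reaction energy in electronic energy between the separate, relaxed molecules of the two sides at ωB97M-V/def2-TZVP//B3LYP-D3(BJ)/def2-SVP in the gas phase proved 0.9 kcal/mol too high, which counts as a hit.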